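`[CH3:4][OH:6].C[C:3](C)=[N:7]c1c(F)c(F)c(F)c(F)c1F>>[CH2:4]=[O:6].C[CH:3](C)[NH:7]c1c(F)c(F)c(F)c(F)c1F`

`[CH3:4][OH:6].CC(C)[N:7]=[C:3](C)C>>[CH2:4]=[O:6].CC(C)[NH:7][CH:3](C)C`

The pair shown is made of two reactions of a single class: each time, from left to right as drawn, an uncatalysed transfer of two hydrogens from an alcohol to an imine.

Both reactions start from methanol and give formaldehyde, and in both the imine carbon C3 carries two methyl groups. In the pentafluorophenyl member, methanol stands on the left-hand side beside an imine with a pentafluorophenyl ring on N7; on the right-hand side, formaldehyde stands beside a secondary amine with that ring on N7. In the isopropyl member, the imine on the left-hand side has an isopropyl group on N7, and the amine on the right-hand side has two isopropyl groups on N7: the one drawn there from the start and the one that C3 and its two methyl groups now make up. In both members, the right-hand side has two bonds that the left-hand side lacks: H4-C3 on the former imine carbon and H6-N7 on the nitrogen. Two bonds are gone: H4-C4 and O6-H6. C4-O6 rises to a double bond, and C3-N7 drops to a single bond. The one group changed from member to member is the group on N7. On both sides of each reaction it sits directly on N7, an atom whose bonds change, and it is joined there through one carbon. In the pentafluorophenyl member, the five fluorine atoms stand further off, on the other five ring carbons.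

Structures are not part of the comparison: reactants and products are those optimised at B3LYP-D3(BJ)/def2-SVP for both levels; reaction energies are ranked with their signs, the more negative being the lower, and not ranked at 1.0 kcal/mol or less apart; the reaction energies compared are electronic ones, for the gas phase; either member's reaction energy is a difference between the separate, relaxed molecules of the two sides: right-hand side less left-hand side.

The reaction energies at B3LYP/def2-SVP are -1.5 kcal/mol (the pentafluorophenyl member) and 2.3 kcal/mol (the isopropyl member); the two differ by 3.8 kcal/mol, with the pentafluorophenyl member the lower.

The pentafluorophenyl member has a reaction energy of -2.3 kcal/mol at B3LYP-D3(BJ)/def2-SVP, the isopropyl member one of 0.9 kcal/mol; the difference comes to 3.2 kcal/mol, and the lower value belongs to the pentafluorophenyl member.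

The isopropyl member's reaction energy less the pentafluorophenyl member's equals the energy of an exchange on paper, in which the isopropyl member's reaction runs forwards and the pentafluorophenyl member's backwards.

From B3LYP/def2-SVP to B3LYP-D3(BJ)/def2-SVP, -0.8 kcal/mol is the shift of the pentafluorophenyl member's reaction energy and -1.4 kcal/mol that of the isopropyl member's; the difference was +3.8 kcal/mol and becomes +3.2 kcal/mol: a change of 0.6 kcal/mol.

For 169 counted pairs from 157 reactions of the class, a reaction energy shifts by 0.5 kcal/mol in the median, a difference by 0.2 kcal/mol (sizes only); eight in ten differences change by 0.6 kcal/mol at most; for the 117 pairs that can be ranked at B3LYP/def2-SVP, the ranking at B3LYP-D3(BJ)/def2-SVP is the same in 109, reversed in none and too close to call in 8; this pair is one of the pairs counted for the class.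

For a pair of the class that was not counted, the difference at B3LYP-D3(BJ)/def2-SVP can be put equal to the one at B3LYP/def2-SVP, a rule that is off by 0.6 kcal/mol or less eight times out of ten; the ranking is kept in 109 of 117 ranked pairs; single reaction energies are shifted at least twice as much, 0.5 kcal/mol against 0.2 kcal/mol in the median; the counts compare one setting with the other and give no verdict on either level.

For this pair the rule is off by 0.6 kcal/mol, a miss within the 0.6 kcal/mol that covers eight pairs in ten; the pentafluorophenyl member stays the lower member, at B3LYP/def2-SVP and at B3LYP-D3(BJ)/def2-SVP.

How often such an estimate holds was counted on some computed cases of the class; for further cases it may hold less often.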